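`CC(=O)[C:5]([CH-:7][N+:4](C)=[CH2:10])=[C:3](C)[CH3:9]>>CC(=O)/[C:5](=[CH:7]/[N:4](C)[CH3:10])[C:3](C)=[CH2:9]`

`CC[C:5]([CH-:7][N+:4](C)=[CH2:10])=[C:3](C)[CH3:9]>>CC/[C:5](=[CH:7]/[N:4](C)[CH3:10])[C:3](C)=[CH2:9]`

The two reactions drawn here belong to one class: read from left to right, each is a [1,6] shift of hydrogen from a methyl group, cis to the dipole on the far carbon of the vinyl group, to the methylene end of a vinyl azomethine ylide, giving an N-methyl-1-aminodiene.

The acetyl member and the ethyl member share one reacting skeleton. In each reactant, N4 bears a formal positive charge and a methyl group; it is double-bonded to the methylene carbon C10 and single-bonded to C7, which bears the formal negative charge. C7 is attached to C5, and C5 is double-bonded to C3. C3 carries two methyl groups, and one of these, C9, holds the hydrogen H9. In both reactions, the H9-C10 bond forms and the H9-C9 bond breaks. C9-C3 rises to a double bond, as does C5-C7, while C3-C5 drops to a single bond, as does N4-C10. The one group that is changed stands on C5: an acetyl group in the acetyl member, an ethyl group in the ethyl member. No bond to H9 forms or breaks at C5. This atom stands next to C3 and C7, two bonds from C9 and three from C10. Each product is a neutral diene, with double bonds at C5-C7 and C3-C9 joined through C3-C5. Its N4 carries two methyl groups and stays attached to C7, and C5 retains the group that distinguishes the member.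

The two barriers have the same kind of zero: the reactant at its lowest located minimum; both levels use one set of geometries, optimised at B3LYP-D3(BJ)/def2-SVP; every barrier below is an electronic energy in the gas phase; at 1.0 kcal/mol or less a gap counts as too close to call.

The barriers at B3LYP-D3(BJ)/def2-SVP are 2.8 kcal/mol for the acetyl member and 4.1 kcal/mol for the ethyl member, a gap of 1.3 kcal/mol with the acetyl member as the lower.

At ωB97M-V/def2-TZVP the barrier is 7.2 kcal/mol for the acetyl member and 7.5 kcal/mol for the ethyl member: 0.3 kcal/mol apart, and so too close to call.

The barriers move by +4.4 kcal/mol for the acetyl member and by +3.4 kcal/mol for the ethyl member between B3LYP-D3(BJ)/def2-SVP and ωB97M-V/def2-TZVP; the gap, the ethyl member's barrier less the acetyl member's, goes from +1.3 kcal/mol to +0.3 kcal/mol: a move of 1.0 kcal/mol.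

With 41 pairs of 49 reactions of this class counted, a barrier's move has a median size of 2.2 kcal/mol, a gap's move one of 0.3 kcal/mol, and eight of ten gaps move by no more than 0.4 kcal/mol; 23 of the pairs have a gap that is called at B3LYP-D3(BJ)/def2-SVP: at ωB97M-V/def2-TZVP the order is kept in 21 of these, turned round in none and too close to call in 2; this pair is one of those counted.

Turning to a further pair of the class, what the gap is at B3LYP-D3(BJ)/def2-SVP serves as the estimate at ωB97M-V/def2-TZVP, and eight of ten stay within 0.4 kcal/mol of that; against a gap's 0.3 kcal/mol, a barrier's own median move is 2.2 kcal/mol: twice as much or more; these numbers leave aside how near either level comes to the truth.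

This pair's own move of the gap, 1.0 kcal/mol, lies beyond the 0.4 kcal/mol that covers eight cases of ten; the order of the two is called at B3LYP-D3(BJ)/def2-SVP and too close to call at ωB97M-V/def2-TZVP.

How often such an estimate holds was counted on some computed cases of the class; for further cases it may hold less often.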